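`C[O:1][C:4][O:2]C.CN(C)C(=O)[C:5](C)=[CH2:9]>>CN(C)C(=O)[C@@:5]1(C)[C@:4]([O:1]C)([O:2]C)[CH2:9]1`

`CO[C:4][O:1]C.CS(=O)(=O)[C:5](C)=[CH2:9]>>CO[C@:4]1([O:1]C)[CH2:9][C@@:5]1(C)S(C)(=O)=O`

Each of the two reactions drawn here, read from left to right, is an addition of a singlet carbene to an alkene (cyclopropanation).

One group is all that changes between the two structures: the dimethylcarbamoyl member has a dimethylcarbamoyl group on C5, a carbonyl carbon bearing a dimethylamino nitrogen, and the methylsulfonyl member has a methylsulfonyl group on that atom, a sulfur bearing a methyl and two oxygens. C5 is one of the two alkene carbons, so the changed group stands directly on an atom that receives a new bond. The rest of the alkene is common to both members: C5 also carries a methyl group, and its double-bond partner C9 is a bare methylene end. The other reactant is one and the same molecule in both members, a carbene whose carbon C4 carries two methoxy groups. Two bonds form, C4-C9 and C4-C5, and C9-C5 drops to a single bond. Each product is a cyclopropane, a three-membered carbon ring. In that ring C4 holds the two methoxy groups, C9 is a methylene, and C5 holds the methyl group and the dimethylcarbamoyl or methylsulfonyl group.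

At 1.0 kcal/mol or less a gap counts as too close to call; the kind of energy and the medium stay the same throughout: electronic energy, in the gas phase; both levels are asked on one set of geometries, optimised at B3LYP-D3(BJ)/def2-SVP; the two barriers have one kind of zero: the separated molecules.

For the dimethylcarbamoyl member the barrier at M06-2X/def2-TZVP is 7.9 kcal/mol, for the methylsulfonyl member it is 4.0 kcal/mol; the gap is 3.9 kcal/mol, and the lower barrier is the methylsulfonyl member's.

The barriers at ωB97M-V/def2-TZVP are 10.1 kcal/mol for the dimethylcarbamoyl member and 5.7 kcal/mol for the methylsulfonyl member; the methylsulfonyl member's is the lower by 4.4 kcal/mol.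

The dimethylcarbamoyl member's barrier moves by +2.2 kcal/mol from M06-2X/def2-TZVP to ωB97M-V/def2-TZVP, the methylsulfonyl member's by +1.7 kcal/mol; the methylsulfonyl member's barrier less the dimethylcarbamoyl member's makes a gap of -3.9 kcal/mol before the change and of -4.4 kcal/mol after, a move of 0.5 kcal/mol.

With 104 pairs of 75 reactions of this class counted, the same change of level moves a barrier by 2.3 kcal/mol in the median and a pair's gap by 0.1 kcal/mol, sizes without sign; eight of ten gaps move by 0.2 kcal/mol or less; counted over the 74 pairs whose gap is called at M06-2X/def2-TZVP: the same order at ωB97M-V/def2-TZVP in 69, the other order in none, too close to call in 5; this pair is among those counted.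

Turning to a further pair of the class, the gap at M06-2X/def2-TZVP carries over to ωB97M-V/def2-TZVP as it is, within 0.2 kcal/mol in eight cases of ten; the barriers themselves move at least twice as far: 2.3 kcal/mol in the median against 0.1 kcal/mol; the 0.2 kcal/mol comes from the spread of the gaps' moves and holds nothing of the error of either level.

This pair's own move of the gap, 0.5 kcal/mol, lies beyond the 0.2 kcal/mol of eight in ten; the order of the two holds, with the methylsulfonyl member the lower at M06-2X/def2-TZVP as at ωB97M-V/def2-TZVP.

How often such an estimate holds was counted on some computed cases of the class; for further cases it may hold less often.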